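Start with what sits on the reacting atoms of `[CH:8]#[N+:9][CH2-:7].CC(=O)N(C)C[C:1]#[CH:6]>>CC(=O)N(C)C[C:1]1=[CH:6][CH:8]=[N:9][CH2:7]1`. C8 carries one hydrogen and a triple bond to N9, which bears the formal positive charge. C7, joined to N9, is a methylene end with the formal negative charge. In the other partner, C6 carries one hydrogen, and C1 carries a methylene group that leads to an amide nitrogen bearing a methyl group.

As drawn, from left to right, this step is a 1,3-dipolar cycloaddition of a nitrile ylide to an alkyne.

C8-C6 and C7-C1 are the two new bonds, and they close a ring of five atoms: C1, C6, C8, N9 and C7.

How high should the barrier be? The forecaster reasoned that the occupied frontier orbital of the ylide would lie high, and that the gap to the empty alkyne orbital would be narrow. It thought the dipole would already be bent and the alkyne would have to bend only slightly. The forecaster expected a low barrier on the electronic surface.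

And how much energy should the step release? The forecaster reasoned that two strong sigma bonds would form at the expense of one alkyne pi bond and the weak, charge-separated pi system of the ylide. It expected a reaction energy both large and negative.

What follows is electronic energy at ωB97M-V/def2-TZVP on geometries from B3LYP-D3(BJ)/def2-SVP in the gas phase wherever nothing else is named, with each barrier counted from the separated molecules. The calculation finds a 7.7 kcal/mol barrier in electronic energy above the separated molecules at ωB97M-V/def2-TZVP//B3LYP-D3(BJ)/def2-SVP in the gas phase. The blind forecast of 7.0 kcal/mol for the barrier in electronic energy above the separated molecules at ωB97M-V/def2-TZVP//B3LYP-D3(BJ)/def2-SVP in the gas phase came out 0.7 kcal/mol too low, which counts as a hit.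

What becomes of that barrier in the other kinds of energy? Zero-point energy leads to an 8.7 kcal/mol barrier in electronic energy with zero-point energy above the separated molecules at ωB97M-V/def2-TZVP//B3LYP-D3(BJ)/def2-SVP in the gas phase.

The enthalpy of activation is the heat content of the saddle point minus that of the separated molecules, with zero-point and thermal energy counted in. For this step it comes out as an 8.3 kcal/mol barrier in enthalpy above the separated molecules at ωB97M-V/def2-TZVP//B3LYP-D3(BJ)/def2-SVP in the gas phase.

Free energy offers four readings. The harmonic treatment yields a 20.0 kcal/mol barrier in free energy (harmonic, 1 atm) above the separated molecules at ωB97M-V/def2-TZVP//B3LYP-D3(BJ)/def2-SVP in the gas phase. Changing the standard state gives an 18.1 kcal/mol barrier in free energy (harmonic, 1 M) above the separated molecules at ωB97M-V/def2-TZVP//B3LYP-D3(BJ)/def2-SVP in the gas phase. The other treatment of the low modes gives a 20.6 kcal/mol barrier in free energy (low modes after Grimme, 1 atm) above the separated molecules at ωB97M-V/def2-TZVP//B3LYP-D3(BJ)/def2-SVP in the gas phase. Its value for the second standard state is an 18.7 kcal/mol barrier in free energy (low modes after Grimme, 1 M) above the separated molecules at ωB97M-V/def2-TZVP//B3LYP-D3(BJ)/def2-SVP in the gas phase.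

What do other levels make of the same geometries? The barrier in electronic energy above the separated molecules in the gas phase, always with the saddle point and the minima on both sides as optimised at B3LYP-D3(BJ)/def2-SVP, comes to 5.3 kcal/mol at B3LYP-D3(BJ)/def2-SVP, 4.3 kcal/mol at PBE0-D3(BJ)/def2-SVP, 7.9 kcal/mol at ωB97X-D/6-311+G(d,p), 8.9 kcal/mol at ωB97X-D/def2-TZVP and 7.7 kcal/mol at ωB97M-V/def2-TZVP. Seen from the geometries' own level, going from B3LYP-D3(BJ)/def2-SVP to ωB97X-D/6-311+G(d,p)//B3LYP-D3(BJ)/def2-SVP, in electronic energy in the gas phase, raises the barrier, counted from the separated molecules, by 2.6 kcal/mol. Likewise, going from B3LYP-D3(BJ)/def2-SVP to ωB97X-D/def2-TZVP//B3LYP-D3(BJ)/def2-SVP, in electronic energy in the gas phase, raises the barrier, counted from the separated molecules, by 3.6 kcal/mol.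

Last comes the surrounding medium, with four continuum treatments. Two of them concern one solvent. Going from the gas phase to a conductor-like polarizable continuum model of acetonitrile at B3LYP-D3(BJ)/def2-SVP, in electronic energy, raises the barrier, counted from the separated molecules, by 1.9 kcal/mol. Going from the gas phase to the SMD (solvation model based on density) continuum model of acetonitrile at B3LYP-D3(BJ)/def2-SVP, in electronic energy, raises the barrier, counted from the separated molecules, by 1.6 kcal/mol. Turning to the other solvent, going from the gas phase to a conductor-like polarizable continuum model of toluene at B3LYP-D3(BJ)/def2-SVP, in electronic energy, raises the barrier, counted from the separated molecules, by 1.1 kcal/mol. Its second model completes the set: going from the gas phase to the SMD (solvation model based on density) continuum model of toluene at B3LYP-D3(BJ)/def2-SVP, in electronic energy, moves the barrier, counted from the separated molecules, by 0.8 kcal/mol, which counts as about the same.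

Where does the step lead? The two sides differ by a reaction energy of -97.4 kcal/mol in electronic energy between the separate, relaxed molecules of the two sides at ωB97M-V/def2-TZVP//B3LYP-D3(BJ)/def2-SVP in the gas phase. The blind forecast of -76.0 kcal/mol for the reaction energy in electronic energy between the separate, relaxed molecules of the two sides at ωB97M-V/def2-TZVP//B3LYP-D3(BJ)/def2-SVP in the gas phase came out 21.4 kcal/mol too high. The path has a reaction energy of -91.5 kcal/mol in electronic energy between the minima at the two ends of the path at ωB97M-V/def2-TZVP//B3LYP-D3(BJ)/def2-SVP in the gas phase. Its ends also show a reaction energy of -87.5 kcal/mol in electronic energy between the minima at the two ends of the path at B3LYP-D3(BJ)/def2-SVP in the gas phase.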